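`O=[N+]([O-])c1ccc([C:11]2=[CH:2][C@H:5]3[O:3][C:10](=O)[C@:1]2(C(F)(F)F)[CH:8]=[CH:6]3)cc1>>O=[C:10]=[O:3].O=[N+]([O-])c1ccc(-[c:11]2[c:1](C(F)(F)F)[cH:8][cH:6][cH:5][cH:2]2)cc1`

`O=[N+]([O-])c1ccc([C:11]2=[CH:2][C@H:5]3[O:3][C:10](=O)[C@:1]2(Cl)[CH:8]=[CH:6]3)cc1>>O=[C:10]=[O:3].O=[N+]([O-])c1ccc(-[c:11]2[c:1](Cl)[cH:8][cH:6][cH:5][cH:2]2)cc1`

One class holds both reactions shown: taken from left to right as drawn, either one is a retro-Diels-Alder loss of carbon dioxide from the bicyclic adduct of a 2-pyrone and an alkyne.

Both reactions share one skeleton: in the trifluoromethyl member and in the chloro member, the left-hand side is a single bicyclic molecule with bridgeheads C1 and C5. Three two-atom bridges join these bridgeheads: C11 and C2, drawn with a double bond between them; C8 and C6, also drawn with a double bond; and C10 and O3, with C10 carrying a carbonyl oxygen as well. C11 bears a para-nitrophenyl group. The right-hand side of each reaction holds two molecules: carbon dioxide, made up of C10, O3 and the carbonyl oxygen, and a molecule with two benzene rings, one of them built from C11, C1, C8, C6, C5 and C2. Two bonds break, C1-C10 and C5-O3. O3-C10 rises to a double bond. C1-C8, C1-C11, C6-C5, C5-C2, C8-C6 and C11-C2 become the bonds of the new benzene ring. The one change from member to member is the group on C1: a trifluoromethyl group in the trifluoromethyl member, a chlorine atom in the chloro member. On the left-hand side this group sits on a bridgehead, directly on an atom whose bond to C10 breaks; C5, the atom at the other breaking bond, lies three bonds off along either carbon bridge. On the right-hand side the group sits on the new benzene ring at C1, next to C11 with its nitrophenyl group and para to C5.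

Structures are not part of the comparison: reactants and products are the gas-phase ones in both media; the level B3LYP-D3(BJ)/def2-SVP and electronic energy are common to the four reaction energies; lower means further towards the negative; at 1.0 kcal/mol or less apart, two reaction energies are too close to call; a reaction energy is, for both members, the difference between the separate, relaxed molecules of the two sides, left-hand side subtracted from right-hand side.

For the reaction energy in the gas phase the calculation returns -50.4 kcal/mol for the trifluoromethyl member and -52.0 kcal/mol for the chloro member: the chloro member is lower in reaction energy by 1.6 kcal/mol.

In a conductor-like polarizable continuum model of toluene the trifluoromethyl member shows a reaction energy of -48.8 kcal/mol, the chloro member one of -50.2 kcal/mol; the two differ by 1.4 kcal/mol, with the chloro member the lower.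

The difference, the chloro member's reaction energy less the trifluoromethyl member's, is itself a reaction energy: that of a formal exchange, the chloro member's reaction run forwards and the trifluoromethyl member's run backwards.

Between the gas phase and the conductor-like model of toluene the shifts in reaction energy are +1.6 kcal/mol for the trifluoromethyl member, +1.8 kcal/mol for the chloro member: the difference goes from -1.6 kcal/mol to -1.4 kcal/mol, a change of 0.2 kcal/mol.

Within the class (326 counted pairs from 245 reactions), a pair's difference changes by a median of 0.1 kcal/mol, against 1.6 kcal/mol for a reaction energy alone, both as sizes; in eight pairs out of ten the change is 0.3 kcal/mol or less; of 247 pairs with a lower member in the gas phase, that member is still the lower in the conductor-like model of toluene in 239, the other one in none, and the call is too close in 8; that count includes this pair.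

If a further pair from the class is to be judged, the difference in the conductor-like model of toluene can be put equal to the one in the gas phase, a rule that is off by 0.3 kcal/mol or less eight times out of ten; in 239 of the 247 ranked pairs the lower member stays the same; the 0.1 kcal/mol of a difference compares with 1.6 kcal/mol for a reaction energy on its own: at least double; whether the continuum model is right in itself, these counts do not say.

In this pair the difference changes by 0.2 kcal/mol, within the rule's 0.3 kcal/mol; and the chloro member keeps the lower reaction energy from the gas phase to the conductor-like model of toluene.

How often such an estimate holds was counted on some computed cases of the class; for further cases it may hold less often.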